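`CC[C:7]#[N+:9][CH2-:5].CS/[CH:2]=[CH:3]/C`

C7-C2 and C5-C3 are the two bonds that have to be made, and you can read them off the reaction as drawn: `CC[C:7]#[N+:9][CH2-:5].CS/[CH:2]=[CH:3]/C>>CC[C:7]1=[N:9][CH2:5][C@H:3](C)[C@H:2]1SC`. The step drawn here, read from left to right, is a 1,3-dipolar cycloaddition of a nitrile ylide to an alkene.

Take the ylide. At one end you have C5, a methylene end with the formal negative charge. It is attached to N9, which carries the formal positive charge. N9 is joined by a triple bond to C7, and C7 bears an ethyl group. What is the other molecule? It is an alkene with a double bond between C2 and C3, drawn trans. C2 bears a hydrogen and a methylthio group, and C3 bears a hydrogen and a methyl group. Which end meets which? C7 bonds to C2, the carbon with the sulfur, and C5 bonds to C3, the carbon with the methyl group. In the same step C2-C3 drops to a single bond. What is new in the product? You now have a five-membered ring with a double bond between C7 and N9 and no formal charges, and C2 and C3 are stereocentres.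

In this class two molecules meet at the saddle point; its barriers here are measured from the separated molecules, at B3LYP-D3(BJ)/def2-SVP, gas phase, on that level's own geometries and harmonic frequencies. No vibration is ever at rest; what all of them keep at absolute zero is the zero-point energy, and its change enters the barrier. For this step the calculation gives 2.8 kcal/mol in electronic energy and 3.8 kcal/mol with zero-point energy: its correction is +1.0 kcal/mol. +1.2 kcal/mol is the median correction over 250 of the class's steps, and +0.9 kcal/mol to +1.6 kcal/mol holds four in five of them; the step told here lies inside that range. With 1.2 kcal/mol added, the electronic barrier met the barrier with zero-point energy within 0.4 kcal/mol in at least four of five counted steps; the same serves for a further step of the class. 2.8 kcal/mol plus 1.2 kcal/mol makes 4.0 kcal/mol; computed: 3.8 kcal/mol; the gap, 0.2 kcal/mol, lies inside the margin.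

How often such an estimate holds was counted on some computed cases of the class; for further cases it may hold less often.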